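We begin at the reactant end of the path, where the two partners stand as drawn, and we write the whole step on the board: `[F:9][C:2][Cl:4].C[SiH:5](C)c1c(F)c(F)c(F)c(F)c1F>>C[Si:5](C)(c1c(F)c(F)c(F)c(F)c1F)[C@@H:2]([F:9])[Cl:4]`. As drawn, from left to right, this step is an insertion of a singlet carbene into the Si-H bond of a hydrosilane.

Let us read the left partner, `[F:9][C:2][Cl:4]`, atom by atom. Its central carbon, C2, carries F9 and Cl4, and those two bonds are all that C2 has as drawn. Now the right partner, `C[SiH:5](C)c1c(F)c(F)c(F)c(F)c1F`. Here Si5 carries four groups: two methyl groups, a six-membered carbon ring with five fluorine atoms on it, and H5. Every carbon of that ring other than the one on Si5 bears a fluorine.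

Now we look across the arrow at `C[Si:5](C)(c1c(F)c(F)c(F)c(F)c1F)[C@@H:2]([F:9])[Cl:4]`. C2 carries four groups there: F9, Cl4, Si5 and the former H5. Si5 keeps its two methyl groups and its ring. So the drawing asks for three changes on the board: C2-Si5 forms, C2-H5 forms and Si5-H5 breaks. That makes two bonds that form and one that breaks, and all three share the same three atoms, C2, Si5 and H5. H5 starts on silicon and ends on carbon. The drawing also gives C2 a defined configuration in the product, with four different groups around it.

For the numbers that come, the level is B3LYP-D3(BJ)/def2-SVP in the gas phase, the energies are given in electronic energy and a barrier is counted from the complex of the two partners, unless something else is named. For the bonds, by bond order is meant the Wiberg bond order in the IAO basis.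

We put our eyes on three bonds, C2-Si5, C2-H5 and Si5-H5. 24% of the way along the stretch of the path in which the bonds change, the electronic energy at B3LYP-D3(BJ)/def2-SVP in the gas phase lies 3.0 kcal/mol above the complex of the two partners; C2-Si5 measures 2.73 Å (bond order 0.12), C2-H5 measures 2.08 Å (0.10), Si5-H5 measures 1.49 Å (0.81).

Where does the transition state lie? The transition state lies at 64% of the stretch of the path in which the bonds change. What do the same three bonds measure at that place? 64% of the way along the stretch of the path in which the bonds change, the electronic energy at B3LYP-D3(BJ)/def2-SVP in the gas phase lies 5.6 kcal/mol above the complex of the two partners; C2-Si5 measures 2.26 Å (bond order 0.37), C2-H5 measures 1.80 Å (0.29), Si5-H5 measures 1.54 Å (0.63).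

How high is the barrier on this path? The calculation finds a barrier that comes to 5.6 kcal/mol above the complex of the two partners, in electronic energy at B3LYP-D3(BJ)/def2-SVP in the gas phase. Beside it stands a barrier that comes to 6.6 kcal/mol above the complex of the two partners, in electronic energy at ωB97M-V/def2-TZVP//B3LYP-D3(BJ)/def2-SVP in the gas phase.

How far have the three bonds come at the transition state? At the transition state the three forming and breaking bonds stand, on average, at 34% of their change in bond order; under 40% counts as early and over 60% as late, so it is early; the per cent of the stretch measures something else, the place on the way. The path runs in one stage.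

Now we look at H5 and its two bonds in the drawing, Si5-H5 on the left and C2-H5 on the right, and at C2-Si5 beside them. 97% of the way along the stretch of the path in which the bonds change, the electronic energy at B3LYP-D3(BJ)/def2-SVP in the gas phase lies 19.5 kcal/mol below the complex of the two partners; C2-Si5 measures 1.98 Å (bond order 0.75), C2-H5 measures 1.14 Å (0.89), Si5-H5 measures 2.07 Å (0.05). The point at 97% of that stretch is not the path's end: its energy stands 51.3 kcal/mol above the minimum at the product end of the path. The calculation gives a reaction energy of -70.8 kcal/mol between the minima at the two ends of the path, in electronic energy at B3LYP-D3(BJ)/def2-SVP in the gas phase.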